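`Fc1ccc([N:8]=[N+:4]=[N-:3])cc1.COCC[C:7]#[CH:2]`

On the azide side, a fluorophenyl ring sits directly on N8, the nitrogen at the inner end of the chain N8, N4, N3. The fluorine stands on the ring carbon opposite the one that carries N8. As drawn, N4 bears a formal positive charge and N3 a formal negative charge, and N3 carries no substituent at all. On the alkyne side, C2 is the terminal carbon and bears one hydrogen, while C7 bears a chain that ends in a methoxy group, so the ether oxygen is separated from C7 by two methylene groups.

The reaction as drawn joins these two partners: `Fc1ccc([N:8]=[N+:4]=[N-:3])cc1.COCC[C:7]#[CH:2]>>COCC[c:7]1[n:8](-c2ccc(F)cc2)[n:4][n:3][cH:2]1`. Read from left to right, the drawing makes two new bonds, N8-C7 and N3-C2. N8, which carries the fluorophenyl ring, is joined to C7, which carries the chain, so the two substituents end up on neighbouring ring atoms. C2 is joined to N3 and keeps its hydrogen. The atoms of C7-C2, N8-N4 and N4-N3 remain bonded to one another in the new ring. The product as drawn holds a five-membered ring of three nitrogen atoms and two carbon atoms.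

As drawn, from left to right, this step is a 1,3-dipolar cycloaddition of an azide to an alkyne.

Distances and energies lie beyond what a drawing offers, and for these we turn to the calculation. The setting, unless another is named: electronic energy, B3LYP-D3(BJ)/def2-SVP, the gas phase, with a barrier measured from the complex of the two partners. For the changing bonds, by bond order is meant the Wiberg bond order in the IAO basis.

The atoms to watch on the climb are N8 and C7, and N3 and C2. Once 26% of the stretch of the path in which the bonds change lies behind, the electronic energy at B3LYP-D3(BJ)/def2-SVP in the gas phase has come to 19.8 kcal/mol above the complex of the two partners; N8-C7 measures 2.29 Å (bond order 0.21), N3-C2 measures 2.14 Å (0.29).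

Where does the transition state lie? The transition state lies at 29% of the stretch of the path in which the bonds change.

How high does it stand? The calculation assigns it a barrier of 20.0 kcal/mol above the complex of the two partners, in electronic energy at B3LYP-D3(BJ)/def2-SVP in the gas phase. Beside this stands a barrier of 24.6 kcal/mol above the complex of the two partners, in electronic energy at ωB97M-V/def2-TZVP//B3LYP-D3(BJ)/def2-SVP in the gas phase.

How far have the bond changes come at that point? Judged by how far the bond changes have come at the transition state, 22% on average (under 40% early, over 60% late), the transition state is early; the per cent of the stretch says where it lies on the way, which is another measure. The path has a single stage.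

Turn again to N8 and C7, and to N3 and C2, beyond the transition state. Once 73% of the stretch of the path in which the bonds change lies behind, the electronic energy at B3LYP-D3(BJ)/def2-SVP in the gas phase has come to 15.8 kcal/mol below the complex of the two partners; N8-C7 measures 1.82 Å (bond order 0.82), N3-C2 measures 1.52 Å (1.06).

The path goes on beyond the point at 73% of that stretch: the energy there is still 47.9 kcal/mol above the minimum at the product end of the path. The calculation gives a -63.7 kcal/mol reaction energy between the minima at the two ends of the path, in electronic energy at B3LYP-D3(BJ)/def2-SVP in the gas phase.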